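Let us draw what we have on the board: `CC[N+:7](=[CH2:5])[O-:9]` and `N#Cc1cccc([C:4]#[CH:6])c1`. On the left, C5 is a methylene end, joined by a double bond to N7. N7 also carries the ethyl group and O9, with a formal positive charge on N7 and a formal negative charge on O9. On the right, a triple bond joins C4 and C6. C4 carries the aromatic ring with its cyano group, and C6 carries a hydrogen.

Both paths start from these same two structures, and on both paths C5 and O9 each pick up a new bond to one of the two alkyne carbons. What differs is which carbon goes where. On the substituted carbon at oxygen path, C4 binds O9 and C6 binds C5: `CC[N+:7](=[CH2:5])[O-:9].N#Cc1cccc([C:4]#[CH:6])c1>>CC[N:7]1[CH2:5][CH:6]=[C:4](c2cccc(C#N)c2)[O:9]1`. On the substituted carbon at carbon path, C4 binds C5 and C6 binds O9: `CC[N+:7](=[CH2:5])[O-:9].N#Cc1cccc([C:4]#[CH:6])c1>>CC[N:7]1[CH2:5][C:4](c2cccc(C#N)c2)=[CH:6][O:9]1`.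

Two bonds form on each path, and C5, N7, O9, C4 and C6 end up in a ring of five atoms in each product. C5-N7 drops to a single bond on both paths, and C4 and C6 stay joined by a double bond. What differs between the two rings is the neighbour of C4: O9 on one path, C5 on the other.

Before we walk along either path, one convention: by bond order is meant the Wiberg bond order in the IAO basis, at B3LYP-D3(BJ)/def2-SVP. Then our questions. At each transition state, how long are the two new bonds, and how far has each come? How high is each barrier? Which path does the calculation favour, and what can we say about the two transition states? And how do the two products compare in energy? We leave all of these open until each path has been followed.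

We take the substituted carbon at oxygen path to begin with. At its transition state the reacting atoms form a ring of five atoms. The saddle point shows lengths of 2.08 Å for C5-C6 and 2.28 Å for O9-C4 at the transition state of the substituted carbon at oxygen path. And the progress along each new bond? C5-C6 has made 39% of its change in bond order, and O9-C4 has made 22% of its change in bond order.

Now we turn to the substituted carbon at carbon path, where the reacting atoms again form a ring of five atoms at the transition state. Here the optimised structure has lengths of 2.27 Å for C5-C4 and 1.96 Å for O9-C6 at the transition state of the substituted carbon at carbon path. And the progress on this path? C5-C4 has made 30% of its change in bond order, and O9-C6 has made 35% of its change in bond order.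

Now we come to the energies. Energies are given in electronic energy at ωB97M-V/def2-TZVP//B3LYP-D3(BJ)/def2-SVP in the gas phase and a barrier is counted from the separated molecules, unless something else is named. Setting the two paths side by side, from the substituted carbon at oxygen path to the substituted carbon at carbon path the barrier in electronic energy above the separated molecules at ωB97M-V/def2-TZVP//B3LYP-D3(BJ)/def2-SVP in the gas phase goes up by 1.4 kcal/mol, from 11.7 kcal/mol to 13.1 kcal/mol. With both heights on the board, the substituted carbon at oxygen path is favoured over the substituted carbon at carbon path, of the paths computed.

What can we say about the two transition states themselves? We go back to the substituted carbon at oxygen path and ask which of its new bonds has come further. At the transition state of the substituted carbon at oxygen path, O9-C4 is less advanced than C5-C6. And where do the two saddle points stand along their paths? The transition state is early in both paths.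

That leaves the two product rings, with C4 beside O9 in one and beside C5 in the other. How do their reaction energies compare? The reaction energy in electronic energy between the separate, relaxed molecules of the two sides at ωB97M-V/def2-TZVP//B3LYP-D3(BJ)/def2-SVP in the gas phase on the substituted carbon at oxygen path, -51.3 kcal/mol, is lower than that on the substituted carbon at carbon path, -50.2 kcal/mol.

We close with the barriers once more, now from the method used for the geometries. The barrier in electronic energy above the separated molecules at B3LYP-D3(BJ)/def2-SVP in the gas phase on the substituted carbon at carbon path, 8.2 kcal/mol, is higher than that on the substituted carbon at oxygen path, 5.6 kcal/mol.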